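`CCO[C:4](=[O:3])[CH2:2][SiH:7](C)C>>CCO[C:4]([O:3][SiH:7](C)C)=[CH2:2]`

`C[SiH:7](C)[CH2:2][CH:4]=[O:3]>>C[SiH:7](C)[O:3][CH:4]=[CH2:2]`

Each of the two reactions drawn here, read from left to right, is a 1,3-shift of a silyl group from carbon to oxygen.

Both reactants share one skeleton: a dimethylsilyl group, its silicon Si7 bearing two methyl groups and one hydrogen, sits on the methylene carbon C2, and C2 is joined to the carbonyl carbon C4, which carries the carbonyl oxygen O3. In both reactions the Si7-O3 bond forms and the Si7-C2 bond breaks; C2-C4 rises to a double bond and C4-O3 drops to a single bond. The one changed group sits on C4. The reactant of the ethoxy member is an ethyl ester with an ethoxy group on C4; that of the hydrogen member is an aldehyde with a hydrogen atom on C4. C4 stands next to C2 and O3, the two atoms that lose or gain the bond to silicon, and holds no bond to Si7. The product of the ethoxy member is a silyl ketene acetal, and that of the hydrogen member a silyl enol ether, each with C2 as a terminal methylene.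

The two barriers have the same kind of zero: the reactant at its lowest located minimum; no lower barrier is named where the two lie within 1.0 kcal/mol; both media use one set of geometries, optimised in the gas phase; all barriers here are electronic energies from one level, B3LYP-D3(BJ)/def2-SVP.

In the gas phase the barrier is 38.4 kcal/mol for the ethoxy member and 35.0 kcal/mol for the hydrogen member, a gap of 3.4 kcal/mol with the hydrogen member as the lower.

In a conductor-like polarizable continuum model of toluene one finds a barrier of 38.7 kcal/mol for the ethoxy member and of 35.5 kcal/mol for the hydrogen member: the two lie 3.2 kcal/mol apart, and the hydrogen member has the lower barrier.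

Between the gas phase and the conductor-like model of toluene the two barriers move by +0.3 kcal/mol (the ethoxy member) and +0.5 kcal/mol (the hydrogen member); the gap, the hydrogen member's barrier less the ethoxy member's, goes from -3.4 kcal/mol to -3.2 kcal/mol: a move of 0.2 kcal/mol.

Among 150 counted pairs that 150 reactions of the class form, the same change of medium moves a barrier by 0.4 kcal/mol in the median and a pair's gap by 0.3 kcal/mol, sizes without sign; eight of ten gaps move by 0.6 kcal/mol or less; the order that is called in the gas phase, in 98 pairs, stands in the conductor-like model of toluene in 92, is turned round in none and is too close to call in 6; the class's count takes in this pair too.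

Turning to a further pair of the class, the gap in the conductor-like model of toluene is estimated as the gap in the gas phase, plus or minus 0.6 kcal/mol in eight cases of ten; a barrier by itself moves by 0.4 kcal/mol in the median, more than a gap (0.3 kcal/mol) but less than twice as far; the 0.6 kcal/mol comes from the spread of the gaps' moves and says nothing of the error of the continuum model.

Worked on this pair: a move of 0.2 kcal/mol, within the allowance of 0.6 kcal/mol; the hydrogen member has the lower barrier in the gas phase and in the conductor-like model of toluene alike: the order holds.

How often such an estimate holds was counted on some computed cases of the class; for further cases it may hold less often.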